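Question: in the reaction `C[C:3](=[C:5]=N)[NH:7]O.O=[C:9]=[NH:1]>>[H]/N=[C:5]([C:9](=O)[NH2:1])/[C:3](C)=[N:7]/O`, does the central carbon of the ketenimine unit change its charge more than any other reacting atom on the way to the transition state?

Answer: `C[C:3](=[C:5]=N)[NH:7]O` is a ketenimine whose substituted carbon bears a methyl group and a hydroxylamino group; `O=[C:9]=[NH:1]` is isocyanic acid; `[H]/N=[C:5]([C:9](=O)[NH2:1])/[C:3](C)=[N:7]/O` holds an oxime, an imine and a primary amide. As drawn, C9-C5 forms, N1-H7 forms and N7-H7 breaks, and the reacting atoms make a ring of six atoms at the transition state. For these two molecules, at the reactant end of the path the two partners lie side by side in one complex.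

In e, and in the order reactant end of the path, transition state, product end, the named atoms bear these IAO charges, at B3LYP-D3(BJ)/def2-SVP: C5 0.15, 0.05, 0.10; C3 -0.02, 0.13, 0.14; N7 -0.21, -0.14, -0.13; H7 0.26, 0.28, 0.27; N1 -0.47, -0.54, -0.47; C9 0.50, 0.45, 0.39.

C5 is the central carbon of the ketenimine unit, set between its terminal nitrogen and C3, and on the way to the transition state C5 has become more negative by 0.10 e: the largest such shift among the named atoms. C3 is the neighbouring carbon that bears the methyl group and the hydroxylamino nitrogen, and among the named atoms C3 has become more positive by 0.15 e on the way to the transition state, more than any other.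

The Wiberg bond orders (IAO basis, at B3LYP-D3(BJ)/def2-SVP) of the bonds that change, again at the reactant end of the path, the transition state and the product end: C9-C5 0.00, 0.29, 0.92; N1-H7 0.00, 0.13, 0.83; N7-H7 0.91, 0.76, 0.07; C5-C3 1.68, 1.40, 1.03; C3-N7 1.04, 1.25, 1.75; C9-N1 2.06, 1.73, 1.28.

C9 is the carbon of isocyanic acid, N1 its nitrogen, and H7 the hydrogen on the hydroxylamino nitrogen; among the bonds that form or break the one furthest along at the transition state is C9-C5, which forms, at 31% of its change in bond order; the one least far along is N1-H7, which forms, at 16%.

Over the bonds that form or break (C9-C5, N1-H7 and N7-H7), and not over those that only change their order, the synchronicity at the transition state comes to 0.77; at 1 all of them would have gone through the same share of their change in bond order.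

The Wiberg orders of an atom's own changing bonds, summed at the reactant end of the path, then at the transition state, then at the product end: C5 (C9-C5 and C5-C3): 1.68, 1.69, 1.95, with a value at the transition state that is neither its lowest nor its highest by as much as 0.10; C3 (C5-C3 and C3-N7): 2.72, 2.65, 2.78, with a value at the transition state that is neither its lowest nor its highest by as much as 0.10.

For the meeting of the ketenimine with isocyanic acid the calculation gives a barrier in electronic energy above the separated molecules at ωB97M-V/def2-TZVP//B3LYP-D3(BJ)/def2-SVP in the gas phase that comes to 17.5 kcal/mol.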